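In the diene `[CH2:1]=[CH:5][C:6](=[CH2:8])C` a methyl group sits on C6, next to the methylene end C8, while the other methylene end, C1, is joined to the unsubstituted carbon C5. In the aldehyde `[O:7]=[CH:9]c1cccs1` the carbonyl carbon C9 carries a thiophene ring and a hydrogen, and O7 is its carbonyl oxygen. The product `C[C:6]1=[CH:5][CH2:1][O:7][C@H:9](c2cccs2)[CH2:8]1` is a six-membered ring that holds one oxygen. To reach it, C8-C9 forms and C1-O7 forms, C6-C5 rises to a double bond, and C8-C6, C5-C1 and C9-O7 each drop to a single bond. At the saddle point the reacting atoms form a ring of six atoms, in the endo arrangement.

The forecaster reasoned that a plain aldehyde and a diene with only a methyl group would combine sluggishly, because it thought the carbonyl pi bond strong and the oxygen end a poor partner for the diene. The barrier should therefore lie over that of an all-carbon cycloaddition of like substitution. The forecaster expected a release of energy, since two pi bonds would be traded for two sigma bonds. It reasoned that the loss of the strong carbonyl pi bond would keep this release under that of a carbocyclic case.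

A convention comes before the energies: unless something else is named, an energy here is an electronic energy at ωB97M-V/def2-TZVP on geometries from B3LYP-D3(BJ)/def2-SVP in the gas phase, and a barrier is counted from the separated molecules. With it in place, the calculation yields a barrier in electronic energy above the separated molecules at ωB97M-V/def2-TZVP//B3LYP-D3(BJ)/def2-SVP in the gas phase that comes to 25.0 kcal/mol. On the height of the saddle point, the blind forecast of 26.0 kcal/mol for the barrier in electronic energy above the separated molecules at ωB97M-V/def2-TZVP//B3LYP-D3(BJ)/def2-SVP in the gas phase lies 1.0 kcal/mol over the calculated value and counts as a hit. The blind forecast of -20.0 kcal/mol for the reaction energy in electronic energy between the separate, relaxed molecules of the two sides at ωB97M-V/def2-TZVP//B3LYP-D3(BJ)/def2-SVP in the gas phase lies 3.0 kcal/mol over the calculated value.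

The starting point of the count can be moved. The two partners form a complex on the way to the saddle point, and from that minimum the computed climb is a barrier in electronic energy above the complex of the two partners at ωB97M-V/def2-TZVP//B3LYP-D3(BJ)/def2-SVP in the gas phase that comes to 26.8 kcal/mol. At the level of the geometries, counted from the complex of the two partners the barrier in electronic energy at B3LYP-D3(BJ)/def2-SVP in the gas phase is 3.5 kcal/mol higher than counted from the separated molecules. One caution: in a basis of this size each partner borrows the other's basis functions once the two are close, which lowers the complex and the transition state by a few kcal/mol against the separated molecules (basis-set superposition).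

The level of theory can be changed as well while the structures stay fixed: on the geometries optimised at B3LYP-D3(BJ)/def2-SVP, the saddle point's and those of the minima on both sides, the barrier in electronic energy above the separated molecules in the gas phase comes to 19.6 kcal/mol at B3LYP-D3(BJ)/def2-SVP, 19.7 kcal/mol at B3LYP-D3(BJ)/6-31G(d), 22.6 kcal/mol at ωB97X-D/def2-SVP and 25.0 kcal/mol at ωB97M-V/def2-TZVP. Against the level of the geometries, going from B3LYP-D3(BJ)/def2-SVP to B3LYP-D3(BJ)/6-31G(d)//B3LYP-D3(BJ)/def2-SVP, in electronic energy in the gas phase, moves the barrier, counted from the separated molecules, by 0.1 kcal/mol, which counts as about the same. For the other functional in the same basis, going from B3LYP-D3(BJ)/def2-SVP to ωB97X-D/def2-SVP//B3LYP-D3(BJ)/def2-SVP, in electronic energy in the gas phase, raises the barrier, counted from the separated molecules, by 3.1 kcal/mol.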